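`C[N:7]([CH:5]=[O:4])[SiH:6](C)C>>C/[N:7]=[CH:5]/[O:4][SiH:6](C)C`

`C[N:7]([C:5](CC#N)=[O:4])[SiH:6](C)C>>C/[N:7]=[C:5](\CC#N)[O:4][SiH:6](C)C`

Each of the two reactions drawn here, read from left to right, is a 1,3-shift of a silyl group from nitrogen to oxygen.

The single change between the two structures lies on C5: the hydrogen member carries a hydrogen atom there, and the cyanomethyl member carries a cyanomethyl group, whose methylene carbon is bonded to C5 and bears the cyano group. The reactant of the hydrogen member is a formamide, and that of the cyanomethyl member is a cyanoacetamide. In each reactant, N7 bears a methyl group, C5 and Si6, while Si6 carries one hydrogen atom and two methyl groups. O4 is double-bonded to C5 and has no other partner. Both reactions form the Si6-O4 bond and break the Si6-N7 bond. In the same step, N7-C5 rises to a double bond and C5-O4 drops to a single bond. C5 is the carbonyl carbon that links N7 and O4, and it has no bond to Si6 on either side of the drawing. The varied group therefore stands directly on C5, next to both atoms that exchange the bond to Si6. Each product is a silyl imidate: N7 keeps its methyl group and is double-bonded to C5, and C5 bears O4, which now carries the dimethylsilyl group, along with the hydrogen atom or the cyanomethyl group.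

The geometries come from B3LYP-D3(BJ)/def2-SVP for both levels; two barriers that lie 1.0 kcal/mol or less apart count as too close to call; all barriers here are electronic energies in the gas phase; for either member a barrier is the height above the reactant at its lowest located minimum.

At B3LYP/def2-SVP one finds a barrier of 19.7 kcal/mol for the hydrogen member and of 18.5 kcal/mol for the cyanomethyl member: the cyanomethyl member has the lower one, by 1.2 kcal/mol.

The hydrogen member comes to a barrier of 20.0 kcal/mol at B3LYP-D3(BJ)/def2-SVP, the cyanomethyl member to one of 19.1 kcal/mol; at 0.9 kcal/mol apart the two are too close to call.

The change from B3LYP/def2-SVP to B3LYP-D3(BJ)/def2-SVP moves the hydrogen member's barrier by +0.3 kcal/mol and the cyanomethyl member's by +0.6 kcal/mol; the gap between the two, counted as the cyanomethyl member's barrier less the hydrogen member's, changes from -1.2 kcal/mol to -0.9 kcal/mol, by 0.3 kcal/mol.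

Across 244 counted pairs of 171 reactions in this class, the same change of level moves a barrier by 1.0 kcal/mol in the median and a pair's gap by 0.2 kcal/mol, sizes without sign; eight of ten gaps move by 0.5 kcal/mol or less; counted over the 166 pairs whose gap is called at B3LYP/def2-SVP: the same order at B3LYP-D3(BJ)/def2-SVP in 157, the other order in none, too close to call in 9; the count holds this pair too.

When a further pair of the class is taken up, the gap at B3LYP-D3(BJ)/def2-SVP is usually found within 0.5 kcal/mol of the gap at B3LYP/def2-SVP; against a gap's 0.2 kcal/mol, a barrier's own median move is 1.0 kcal/mol: twice as much or more; these numbers leave aside how near either level comes to the truth.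

Here the gap moves by 0.3 kcal/mol and so lies within the 0.5 kcal/mol that eight of ten keep; the order of the two is called at B3LYP/def2-SVP and too close to call at B3LYP-D3(BJ)/def2-SVP.

How often such an estimate holds was counted on some computed cases of the class; for further cases it may hold less often.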